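Methyl on one alkyne carbon, a lone hydrogen on the other, and a hydroxyl on a sulfur that also carries a pyridine ring: that's what sits at the reacting atoms in `C[C:9]#[CH:2].c1cc([S:3][OH:8])ccn1>>C/[CH:9]=[CH:2]/[S@:3](c1ccncc1)=[O:8]`. Going through the labels, C9 is the internal alkyne carbon, bearing the methyl group, and C2 is the terminal one. In the other molecule, S3 is attached to the ring carbon opposite the ring nitrogen and to O8, and O8 carries H8. As drawn, from left to right, this step is a syn addition of a sulfenic acid to an alkyne over five centres, giving the vinyl sulfoxide. Three drawn changes to keep straight: O8-H8 breaks, C9-H8 forms, and C2-S3 forms. H8 travels from oxygen to the internal carbon, while sulfur attaches to the terminal carbon. C9-C2 is a triple bond in the alkyne and a double bond in the product, `C/[CH:9]=[CH:2]/[S@@:3](=[O:8])c1ccncc1`. What's new there: C9 bears the former H8 beside its methyl group, C2 bears S3 beside its own hydrogen, and S3 now has a doubly bonded O8 with no hydrogen on it. Counted from the separated molecules: electronic energies, gas phase, geometries from B3LYP-D3(BJ)/def2-SVP throughout. This step's barrier is 12.4 kcal/mol at B3LYP-D3(BJ)/def2-SVP and 13.4 kcal/mol at B3LYP-D3(BJ)/def2-TZVP: it moves by +1.0 kcal/mol. In its class 338 steps are computed alike, median move +1.7 kcal/mol; the middle eight tenths reach from +1.2 kcal/mol to +2.8 kcal/mol: this step lies under the lower end of that span. For a next step computed alike expect the barrier at B3LYP-D3(BJ)/def2-TZVP within 1.1 kcal/mol of its barrier at B3LYP-D3(BJ)/def2-SVP plus the class's median: among the steps counted the allowance covered eight of ten or more. The bare distance between this step's two barriers is 1.0 kcal/mol; counting the median in, the sum is 14.1 kcal/mol, the distance 0.7 kcal/mol: within the allowance; the allowance is the greater distance from the median to an end of the span, so a step past the end nearer the median may still lie within it. This step is itself among the 338 steps counted.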